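Let us put the 4-pyridyl member on the board as drawn: `[BH3-:9][NH3+:6].CC(C)(c1ccncc1)[CH:1]=[O:2]>>[BH2:9][NH2:6].CC(C)(c1ccncc1)[CH2:1][OH:2]`. The aldehyde carbon C1 carries O2 and one hydrogen. Next to C1 stands a quaternary carbon with two methyl groups and the pyridyl ring. On the other partner, B9 carries H9, N6 carries H6, and B9 and N6 are bonded to each other. H6-O2 and H9-C1 form, H6-N6 and B9-H9 break, and C1-O2 drops to a single bond.

For the other member we swap the aldehyde for `CC(C)(C=O)c1ccccn1`, the 2-pyridyl member. The change sits on neither a reacting atom nor a neighbour of one. The ring nitrogen stands opposite the ring's point of attachment in the 4-pyridyl member and is bonded directly to that point in the 2-pyridyl member.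

From the structures one would expect the two rings to act on the carbonyl almost alike. The forecaster reasoned that any pull of the ring would have to pass through the saturated quaternary carbon and should be muted for both isomers. The forecaster expected the real difference to be geometric. The forecaster pictured the ring nitrogen of the 2-pyridyl member sitting close to the reacting centre. One of the hydrogens left on N6 could point toward the lone pair of that ring nitrogen and give an extra contact. The forecaster reasoned that such a contact would hold the reagent in place and would lower the barrier directly. The ring nitrogen of the 4-pyridyl member was thought to be too remote for anything of the sort. The forecaster concluded that the 2-pyridyl member would have the lower barrier and guessed a size for the gap between the two.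

Unless something else is named, an energy here is an electronic energy at ωB97M-V/def2-TZVP on geometries from B3LYP-D3(BJ)/def2-SVP in the gas phase, and a barrier is counted from the separated molecules. The blind forecast that the 2-pyridyl member would have the lower barrier does not hold: the barrier in electronic energy above the separated molecules at ωB97M-V/def2-TZVP//B3LYP-D3(BJ)/def2-SVP in the gas phase for the 2-pyridyl member, 3.0 kcal/mol, is higher than that for the 4-pyridyl member, 1.2 kcal/mol. As for the size of the gap, the blind forecast of 2.0 kcal/mol for the gap by which the 2-pyridyl member would lie below the other, both barriers taken in electronic energy above the separated molecules at ωB97M-V/def2-TZVP//B3LYP-D3(BJ)/def2-SVP in the gas phase, came out 3.8 kcal/mol too large. Member against member, the barrier in electronic energy above the separated molecules at ωB97M-V/def2-TZVP//B3LYP-D3(BJ)/def2-SVP in the gas phase of the 4-pyridyl member lies 1.8 kcal/mol below that of the 2-pyridyl member.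

Now we look at each transition state in turn. By bond order is meant the Wiberg bond order in the IAO basis, by charge the IAO charge, at B3LYP-D3(BJ)/def2-SVP. Then we follow H6 on its way from N6 to O2. At the transition state of the 4-pyridyl member, H6-O2 and H6-N6 are about equally far along, and H6-O2 and H6-N6 are about equally far along at the transition state of the 2-pyridyl member. Then comes H9, on its way from B9 to C1. At the transition state of the 4-pyridyl member, B9-H9 and H9-C1 are about equally far along, and at the transition state of the 2-pyridyl member, B9-H9 and H9-C1 are about equally far along.

We now set the two hydrogens against each other in the 4-pyridyl member. At the transition state of the 4-pyridyl member, H6-O2 is less advanced than H9-C1, and at the transition state of the 4-pyridyl member, H6-N6 is less advanced than B9-H9. In the 2-pyridyl member we ask the same. At the transition state of the 2-pyridyl member, H6-O2 is less advanced than H9-C1, and at the transition state of the 2-pyridyl member, H6-N6 is less advanced than B9-H9.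

On where the saddle point sits along the path, the transition state is early in both members. Now the shares of bond change and the charges, member against member. The two members are about the same in the share of its change in bond order that H6-O2 has made, the share of its change in bond order that H9-C1 has made, the share of its change in bond order that H6-N6 has made, the share of its change in bond order that B9-H9 has made, the charge on H6, the charge on N6, the charge on B9, the charge on H9, the charge on C1 and the charge on O2, all at the transition state.

Each member ends with `BN` and its alcohol, `CC(C)(CO)c1ccncc1` for the 4-pyridyl member and `CC(C)(CO)c1ccccn1` for the 2-pyridyl member. Over the step as a whole, the reaction energy in electronic energy between the separate, relaxed molecules of the two sides at ωB97M-V/def2-TZVP//B3LYP-D3(BJ)/def2-SVP in the gas phase for the 2-pyridyl member, -26.1 kcal/mol, is lower than that for the 4-pyridyl member, -24.6 kcal/mol. To close, we return to the barriers: the barrier in electronic energy above the separated molecules at B3LYP-D3(BJ)/def2-SVP in the gas phase for the 2-pyridyl member, -3.4 kcal/mol, is higher than that for the 4-pyridyl member, -5.0 kcal/mol.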